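Read the groups at the reacting atoms straight off the drawing of the reaction: `C[S@:8](=[O:6])[CH2:1]/[CH:4]=[CH:7]/c1ccccn1>>C[S:8][O:6][C@H:7](c1ccccn1)[CH:4]=[CH2:1]`. As drawn, from left to right, this step is a [2,3]-sigmatropic rearrangement of an allylic sulfoxide or selenoxide (the Mislow-Evans type).

In the reactant, the sulfur S8 carries a methyl group, the oxygen O6 and the methylene carbon C1, and the drawing marks S8 as a stereocentre. C1 is joined to C4, and C4 is double-bonded to C7, with that double bond drawn trans. C4 bears one hydrogen. C7 bears one hydrogen and a pyridine ring, attached through the ring carbon next to the nitrogen. The reacting atoms run as a chain from O6 through S8, C1 and C4 to C7, with the oxygen at one end and the pyridine-bearing carbon at the other.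

Five bonds of this chain change. C7-O6 forms, a new bond joining the two ends of the chain. C1-S8 breaks, and the sulfur parts from the methylene carbon. C7-C4 drops to a single bond, C4-C1 rises to a double bond, and S8-O6 drops to a single bond. At the saddle point the reacting atoms form a ring of five atoms. The methyl group and the pyridine ring have no bond on this list.

The product `[CH2:1]=[CH:4][C@H:7]([O:6][S:8]C)c1ccccn1` has a new carbon-oxygen bond and a terminal vinyl group. C7 now bears the oxygen, the vinyl group, the pyridine ring and one hydrogen, and the drawing marks it as the stereocentre. S8 bears the methyl group and O6.

Geometries from B3LYP-D3(BJ)/def2-SVP; on them electronic energies in the gas phase, barriers from the reactant at its lowest located minimum. The barrier of this step: 12.4 kcal/mol at B3LYP-D3(BJ)/def2-SVP; 25.8 kcal/mol at ωB97M-V/def2-TZVP; the move, +13.4 kcal/mol. Eight of ten of the 63 steps of its class computed alike show a move between +7.2 kcal/mol and +13.2 kcal/mol, with a median of +12.1 kcal/mol: this step lies over the upper end of that span. Add the class's median to a barrier at B3LYP-D3(BJ)/def2-SVP: in eight of ten or more of these steps the sum lay within 4.9 kcal/mol of the barrier at ωB97M-V/def2-TZVP; on a next step of the class allow for as much. For this step the sum is 24.5 kcal/mol and the barrier at ωB97M-V/def2-TZVP 25.8 kcal/mol: 1.3 kcal/mol apart, within the allowance; that allowance is the span's longer side: a step can lie beyond the nearer end of the span and within the allowance; without the median added the miss is 13.4 kcal/mol; this step is one of the 63 steps counted.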